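The bonds to be made and broken, with labels on the reacting atoms, stand in this reaction: `N[C:6](C[C:7](N)([NH2:8])[CH3:3])=[O:9]>>[H]/[N:8]=[C:7](\N)C[C:6](N)([OH:9])[CH3:3]`. The steps classed with this one are steps that start from one molecule, taken from a public data set and computed anew; they share one pattern of bonds with it: a carbon-carbon bond forms, a hydrogen-oxygen bond forms, a carbon-carbon bond breaks, a hydrogen-nitrogen bond breaks, a carbon-nitrogen single bond becomes a double bond and a carbon-oxygen double bond becomes a single bond. The sorting looks at the changing bonds and at which of them share an atom, at nothing beyond in the molecule; the members hold up to 10 non-hydrogen atoms.

Two bonds have to be made, C3-C6 and O9-H8, and two have to be broken, C7-C3 and N8-H8. The reactant is a neutral open chain of four carbons. At one end of it stands C6, the carbon of a primary amide, which carries the doubly bonded O9 and an amino group. A single methylene joins C6 to C7. C7 has four single bonds: to that methylene, to the methyl carbon C3, and to two amino groups, one unlabelled and the other with N8 as its nitrogen, which holds H8. C3-C6 and C7-C3 share C3, and O9-H8 and N8-H8 share H8. At the saddle point the reacting atoms C3, C6, O9, H8, N8 and C7 form a ring of six atoms. In the product, also a neutral open chain, C6-O9 drops to a single bond, and C6 now bears the methyl carbon C3, a hydroxyl group made of O9 and the former H8, its amino group and the methylene. C7-N8 rises to a double bond, and C7 now bears N8 with one hydrogen, the unlabelled amino group and the methylene, which makes that end an amidine.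

B3LYP-D3(BJ)/def2-SVP for energies, geometries and harmonic frequencies alike, an ideal gas at 298.15 K and 1 atm; in this class one molecule passes through the saddle point, and barriers count from the minimum at the reactant end of the path. To reach a free energy of activation the electronic barrier is corrected for zero-point energy, for thermal enthalpy and, through minus the temperature times its change, for entropy. This step has an electronic barrier of 64.1 kcal/mol; in free energy it stands at 61.7 kcal/mol: a correction of -2.4 kcal/mol. Over 53 counted steps of the class: a median correction of -2.5 kcal/mol, -3.8 kcal/mol to -1.2 kcal/mol for four in five; this step's correction lies inside that range. To estimate a further step of this class, take 2.5 kcal/mol off its electronic barrier and expect to be within 1.3 kcal/mol, as for at least four in five counted steps. Checked on this step itself: 61.6 kcal/mol from the rule, 61.7 kcal/mol from the calculation, a distance of 0.1 kcal/mol, inside the margin.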